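`C=[CH:9][O:5]/[CH:1]=[CH:3]/ON`

The bonds of this step change in a ring of four atoms at the saddle point: C1, C3, O5 and C9. The reaction as drawn is `C=[CH:9][O:5]/[CH:1]=[CH:3]/ON>>C=[CH:9][CH:3](ON)[CH:1]=[O:5]`. The class of this step gathers steps that start from one molecule, drawn from a public data set and recomputed at one level, in each of which, as here, a carbon-carbon bond forms, a carbon-oxygen bond breaks, a carbon-oxygen single bond becomes a double bond and a carbon-carbon double bond becomes a single bond. For the class it counts which bonds change and which of them share an atom, nothing else in the molecule; no member has more than 10 non-hydrogen atoms.

What is the starting molecule? It is `C=[CH:9][O:5]/[CH:1]=[CH:3]/ON`, an open chain in which the oxygen O5 bridges two carbon-carbon double bonds. On one side O5 is bonded to C9, the inner carbon of a vinyl group, which ends in a methylene end. On the other side O5 is bonded to C1, and C1 is joined by a double bond to C3. C3 carries an aminooxy group through that group's oxygen. Each of C1, C3 and C9 bears one hydrogen.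

Which bonds change? C9-O5 breaks and C3-C9 forms as a new bond. C1-O5 rises to a double bond, and C3-C1 drops to a single bond.

What is new in the product? In `C=[CH:9][CH:3]([CH:1]=[O:5])ON` the new carbon-carbon bond joins the vinyl group to C3, which now bears that vinyl group, the aminooxy group, one hydrogen and C1. C1 and O5 make up a formyl group, an aldehyde end.

The two barriers are taken from the minimum at the reactant end of the path; one level serves throughout, B3LYP-D3(BJ)/def2-SVP in the gas phase, for geometries and harmonic frequencies too; in this class one molecule passes through the saddle point. The zero-point energy is the vibrational energy left at absolute zero; the saddle point's share less the starting point's is added to the electronic barrier. For this step the calculation gives 68.3 kcal/mol in electronic energy and 65.9 kcal/mol with zero-point energy: its correction is -2.4 kcal/mol. The class is counted over 79 steps: their median correction is -2.3 kcal/mol, and four in five of them fall between -3.1 kcal/mol and -1.4 kcal/mol; the step told here lies inside that range. To estimate a further step of this class, take 2.3 kcal/mol off its electronic barrier and expect to be within 0.9 kcal/mol, as for at least four in five counted steps. What the median correction gives here, 66.0 kcal/mol, misses the computed 65.9 kcal/mol by 0.1 kcal/mol: inside the margin.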